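The pentafluorophenyl member: `[CH2:8]=[N+:9]=[N-:3].Fc1c(F)c(F)c([C:4]#[CH:1])c(F)c1F>>Fc1c(F)c(F)c([C:4]2=[CH:1][N:3]=[N:9][CH2:8]2)c(F)c1F`

The oxazol-2-yl member: `[CH2:8]=[N+:9]=[N-:3].c1coc([C:4]#[CH:1])n1>>c1coc([C:4]2=[CH:1][N:3]=[N:9][CH2:8]2)n1`

The two reactions drawn here belong to one class: read from left to right, each is a 1,3-dipolar cycloaddition of a diazo compound to an alkyne.

One group is the whole change between the two drawings: the substituent on C4, pentafluorophenyl in the pentafluorophenyl member and oxazol-2-yl in the oxazol-2-yl member. Everything else in the reactants is shared. The diazo partner in both is diazomethane: methylene carbon C8, central nitrogen N9 with the formal plus charge, terminal nitrogen N3 with the formal minus charge. The other partner is a terminal alkyne, with C1 carrying the hydrogen and C4 carrying the group. In the pentafluorophenyl member that group is a six-membered carbon ring with five fluorines, one on each ring carbon apart from the one bonded to C4. In the oxazol-2-yl member it is a five-membered ring holding one oxygen and one nitrogen, bonded to C4 through the ring carbon that stands between those two heteroatoms. Two bonds form: C8-C4 and N3-C1. C8-N9 drops to a single bond, and C4-C1 drops to a double bond. The group sits directly on an atom that gains a bond, and its own ring atoms change no bonds as drawn. Each product is a five-membered ring made of C4, C1, N3, N9 and C8, with a double bond between N3 and N9, C8 as its methylene, and the group still on C4.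

The barriers are given in electronic energy, all of them at B3LYP-D3(BJ)/def2-SVP; either member's barrier starts from the separated molecules; both media use one set of geometries, optimised in the gas phase; at 1.0 kcal/mol or less a gap counts as too close to call.

The barriers in the gas phase are 12.4 kcal/mol for the pentafluorophenyl member and 8.0 kcal/mol for the oxazol-2-yl member: the two lie 4.4 kcal/mol apart, and the oxazol-2-yl member has the lower barrier.

In a conductor-like polarizable continuum model of toluene the calculation gives 13.1 kcal/mol for the pentafluorophenyl member and 9.2 kcal/mol for the oxazol-2-yl member; the oxazol-2-yl member's is the lower by 3.9 kcal/mol.

With the change of medium the pentafluorophenyl member's barrier moves by +0.7 kcal/mol and the oxazol-2-yl member's by +1.2 kcal/mol; with its sign, as the oxazol-2-yl member's barrier less the pentafluorophenyl member's, the gap reads -4.4 kcal/mol and then -3.9 kcal/mol: a move of 0.5 kcal/mol.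

Across 406 counted pairs of 379 reactions in this class, barriers move by 0.9 kcal/mol in the median, gaps by 0.3 kcal/mol, each taken without its sign; in eight of ten pairs the gap moves by 0.7 kcal/mol at most; of the 281 pairs whose gap is called in the gas phase, the order in the conductor-like model of toluene is the same in 261, the reverse in none and too close to call in 20; the count takes in this pair too.

When a further pair of the class is taken up, the gap in the gas phase carries over to the conductor-like model of toluene as it is, within 0.7 kcal/mol in eight cases of ten; a barrier by itself moves by 0.9 kcal/mol in the median, at least twice as far as a gap (0.3 kcal/mol); what is counted is what the change of medium does to a pair's gap, not the error of the continuum model.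

This pair's own move of the gap, 0.5 kcal/mol, lies within the 0.7 kcal/mol that covers eight cases of ten; the oxazol-2-yl member has the lower barrier in the gas phase and in the conductor-like model of toluene alike: the order holds.

How often such an estimate holds was counted on some computed cases of the class; for further cases it may hold less often.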